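`[H]/[O+]=[CH:4]/[C-:5]=[NH+:7]\[CH-:1]C`

A: Start with the ring in which the bonds change. It has five members: C1, N7, C5, C4 and the hydrogen H4. The reactant is `[H]/[O+]=[CH:4]/[C-:5]=[NH+:7]\[CH-:1]C`, and in it C4 carries H4, C4 is bonded to C5, C5 to N7, and N7 to C1.

B: And the product?

A: It is `C[CH2:1][NH:7][C:5]#[C:4]O`. The former H4 now sits on C1. As drawn, C1-H4 forms and C4-H4 breaks. Between the two ends of the chain, C4-C5 rises to a triple bond as drawn, and N7 is left with single bonds to both its carbon neighbours; outside the ring, the bond from C4 to oxygen drops from double to single.

B: The formal charges go as well. The reactant is drawn with a positive oxygen, a negative C5, a positive N7 and a negative C1; the product is drawn neutral throughout.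

A: Yes. One hydrogen crosses from one carbon to another, and the skeleton keeps its connectivity.

B: Then my questions. Where on the path does the transition state lie? How far along is each of the two bonds to H4 there? How high is the climb? And does the path show one stage or several?

A: Two conventions before we walk it. On the bond orders, the bond orders are of Wiberg's kind, in the IAO basis. On the energies, what follows is electronic energy at B3LYP-D3(BJ)/def2-SVP in the gas phase wherever nothing else is named, with each barrier counted from the minimum at the reactant end of the path.

B: Good. Take a point on the reactant side and look at H4 and its two carbon partners.

A: The computed path has such a point: at 26% of the stretch of the path in which the bonds change the electronic energy at B3LYP-D3(BJ)/def2-SVP in the gas phase is 22.2 kcal/mol above the minimum at the reactant end of the path, with C1-H4 at 1.81 Å (bond order 0.17), C4-H4 at 1.17 Å (0.76).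

B: Now to the top. Where is it?

A: In the calculation, the transition state comes at 47% of the stretch of the path in which the bonds change. As a judgement of its position, judged by how far the bond changes have come, the transition state is central.

B: And the two bonds to H4 at that place?

A: Here at the transition state, C4-H4 and C1-H4 are about equally far along.

B: Is there a marker for each bond separately along the path?

A: There is: C1-H4 is half changed at 49% of the stretch of the path in which the bonds change, and C4-H4 is half changed at 48% of that stretch.

B: Is there any break in the course of it, any second act?

A: On that question, the path runs in one stage.

B: Then go past the top. What do the two distances to H4 look like on the product side, and where is the energy?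

A: The same two bonds again: at 76% of the stretch of the path in which the bonds change the electronic energy at B3LYP-D3(BJ)/def2-SVP in the gas phase is 15.1 kcal/mol above the minimum at the reactant end of the path, with C1-H4 at 1.14 Å (bond order 0.83), C4-H4 at 1.82 Å (0.11).

B: That leaves the height. What does the optimised saddle point cost?

A: The hydrogen shift has a barrier in electronic energy above the minimum at the reactant end of the path at B3LYP-D3(BJ)/def2-SVP in the gas phase that comes to 28.5 kcal/mol.

B: And with the second functional on the same geometries?

A: That treatment yields a barrier in electronic energy above the minimum at the reactant end of the path at ωB97M-V/def2-TZVP//B3LYP-D3(BJ)/def2-SVP in the gas phase that comes to 28.2 kcal/mol.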